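Let us write the step on the board and read off the bonds that have to be made and broken: `C/[N:7]=[N+:8](\C)[N-:5]C(=O)C(F)(F)F.C[Se][CH:2]=[CH2:4]>>C[Se][C@H:2]1[N:5](C(=O)C(F)(F)F)[N:8](C)[N:7](C)[CH2:4]1`. N7-C4 and N5-C2 are the two new bonds. C4-C2 drops to a single bond. N7-N8 drops to a single bond as well.

Now, who carries what? On the left, the chain of N7, N8 and N5 has a positive formal charge on N8 and a negative one on N5. A methyl group sits on each of N7 and N8, and the trifluoroacetyl group is on N5. The other molecule, `[CH2:4]=[CH:2][Se]C`, has the methylseleno group on C2 and a methylene end at C4. On the right, C2, C4, N7, N8 and N5 make up a ring of five atoms, and both formal charges are gone. The step drawn here, read from left to right, is a 1,3-dipolar cycloaddition of an azimine to an alkene.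

We have the saddle point and the minima on both sides as optimised at B3LYP-D3(BJ)/def2-SVP. At the saddle point the reacting atoms form a ring of five atoms, and the shape is endo, with the methylseleno group as the reference group. Every other level we look at is a single point on those optimised structures.

So what are our open questions? How high is the barrier at the level of the geometry? What do the other two levels give for it? And how far does each stand from the geometry's own number? The level is B3LYP-D3(BJ)/def2-SVP in the gas phase and the energies are given in electronic energy, unless something else is named; a barrier is counted from the separated molecules.

We begin at home, where the calculation gives a 2.2 kcal/mol barrier in electronic energy above the separated molecules at B3LYP-D3(BJ)/def2-SVP in the gas phase. The first single point brings a 12.4 kcal/mol barrier in electronic energy above the separated molecules at B3LYP/6-31G(d)//B3LYP-D3(BJ)/def2-SVP in the gas phase. The second single point brings an 11.9 kcal/mol barrier in electronic energy above the separated molecules at ωB97X-D/def2-TZVP//B3LYP-D3(BJ)/def2-SVP in the gas phase.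

Now we look across the whole step, from the two molecules on the left to the ring on the right. The geometry's own level returns a reaction energy of -49.6 kcal/mol in electronic energy between the separate, relaxed molecules of the two sides at B3LYP-D3(BJ)/def2-SVP in the gas phase. Our first single point comes out at a reaction energy of -39.2 kcal/mol in electronic energy between the separate, relaxed molecules of the two sides at B3LYP/6-31G(d)//B3LYP-D3(BJ)/def2-SVP in the gas phase. From the second we read a reaction energy of -46.3 kcal/mol in electronic energy between the separate, relaxed molecules of the two sides at ωB97X-D/def2-TZVP//B3LYP-D3(BJ)/def2-SVP in the gas phase.

Back to the barrier, and to the shifts, taking the levels in the same order. For the first single point, set against B3LYP-D3(BJ)/def2-SVP, B3LYP/6-31G(d)//B3LYP-D3(BJ)/def2-SVP raises the barrier, counted from the separated molecules, by 10.2 kcal/mol, both in electronic energy in the gas phase. For the second, set against B3LYP-D3(BJ)/def2-SVP, ωB97X-D/def2-TZVP//B3LYP-D3(BJ)/def2-SVP raises the barrier, counted from the separated molecules, by 9.6 kcal/mol, both in electronic energy in the gas phase.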